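Let us start at the board with what the forecaster could see and what it could not. It had the drawn structures, the bonds that change, the level, the medium and the question. It had no number of the calculation: no energy, no distance, no charge. So we draw the same thing it saw, the whole step with its labelled atoms: `[CH:8]#[N+:6][S-:3].C1C[CH:9]=[C:1](C2OCCO2)C1>>C1C[C@@H:9]2[CH:8]=[N:6][S:3][C@:1]2(C2OCCO2)C1`.

As drawn, from left to right, this step is a 1,3-dipolar cycloaddition of a nitrile sulfide to an alkene.

Partner A is `[CH:8]#[N+:6][S-:3]`, which bears S3, N6 and C8, and partner B is `[CH:9]1=[C:1](C2OCCO2)CCC1`, which bears C1 and C9. Let us read these drawings slowly. Partner A is a chain of three heavy atoms: C8 carries one hydrogen and is drawn triply bonded to N6, which bears the positive charge, and S3 at the far end bears the negative one. Partner B is a five-membered carbon ring with the double bond C9-C1. C9 carries a hydrogen, and C1 carries a second five-membered ring, made of two oxygens and three carbons. Two bonds form, C8-C9 and S3-C1. C9-C1 drops to a single bond, and C8-N6 stands as a double bond on the product side. The product, `C1=NS[C@]2(C3OCCO3)CCC[C@H]12`, therefore has a new five-membered ring fused to the old carbon ring.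

From these drawings the forecaster reasoned that partner A would be a high-energy, reactive species. It reasoned that the step should release a great deal of energy because two weak pi bonds would be traded for a new ring with a carbon-nitrogen double bond. The transition state should therefore come early, with both new bonds still long. The forecaster expected C8-C9 to be the shorter contact because a carbon-carbon bond would be short at equilibrium. It expected S3-C1 to stay the longer one because a sulfur-carbon bond would itself be long. The forecaster reasoned that the substitution at C1 would raise the barrier somewhat.

Now we turn to the calculation, and we begin with geometry. The saddle point between the two sides comes with a single imaginary frequency of 329i cm-1. Along the path the bonds change in one stage. What moves in that mode? Of the stretching of the two forming bonds in the imaginary mode, C8-C9 makes up 84%, and of the stretching of the two forming bonds in the imaginary mode, S3-C1 makes up 16%.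

How far apart are the reacting atoms at that point? Take the carbon-carbon contact to begin with. The optimised structure has C8-C9 at 2.29 Å at the transition state. The forecast of 2.22 Å for C8-C9 is 0.07 Å shorter than the calculated value and counts as a hit.

Then we look across to the sulfur end, where the structure shows S3-C1 at 2.87 Å. The forecast of 2.65 Å for S3-C1 is 0.22 Å shorter than the calculated value.

To give those distances a scale, we go to the other side of the path, which has C8-C9 at 1.51 Å at the product end of the path and S3-C1 at 1.87 Å.

Distances alone leave us wanting a second measure, so we define it. Charges are IAO charges and bond orders are Wiberg bond orders in the IAO basis, at B3LYP-D3(BJ)/def2-SVP. At the saddle point the new bonds carry a bond order of 0.25 for C8-C9 at the transition state and a bond order of 0.18 for S3-C1. The old bonds stand at a bond order of 2.25 for C8-N6 and a bond order of 1.62 for C9-C1. How much of the road is that? C8-C9 has covered 25% of the way to its product bond order, and S3-C1 has covered 20% of the way to its product bond order. On average the two forming bonds stand at 22% of their change in bond order, and the calculation assigns a synchronicity of 0.89 at the transition state. As for the place of the saddle point along the path, the blind forecast that the transition state would be early holds: this is an early transition state.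

Next we ask where the charge sits. On the sulfur atom the calculation has a charge of -0.11 e on S3 at the reactant end of the path and a charge of 0.02 e on S3 at the transition state. Between the two molecules we find a net charge of 0.00 e on partner A at the transition state and a net charge of 0.00 e on partner B at the transition state.

Energies come next, and we settle the terms on the board. The level is B3LYP-D3(BJ)/def2-TZVP//B3LYP-D3(BJ)/def2-SVP in the gas phase and the energies are given in electronic energy, unless something else is named; a barrier is counted from the separated molecules. What does it cost to bend the two molecules into shape, and what comes back from their contact? The 11.6 kcal/mol of electronic energy to distort partner A, the 5.3 kcal/mol of electronic energy to distort partner B and the electronic interaction energy of -13.7 kcal/mol between them add up to the barrier of 3.2 kcal/mol in electronic energy above the separated molecules at B3LYP-D3(BJ)/def2-SVP in the gas phase.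

The step as a whole comes to a -47.3 kcal/mol reaction energy in electronic energy between the separate, relaxed molecules of the two sides at B3LYP-D3(BJ)/def2-TZVP//B3LYP-D3(BJ)/def2-SVP in the gas phase.

A continuum around the molecules is worth a look as well. Going from the gas phase to the SMD (solvation model based on density) continuum model of toluene at B3LYP-D3(BJ)/def2-SVP, in electronic energy, raises the barrier, counted from the separated molecules, by 2.3 kcal/mol. Going from the gas phase to the SMD (solvation model based on density) continuum model of acetonitrile at B3LYP-D3(BJ)/def2-SVP, in electronic energy, raises the barrier, counted from the separated molecules, by 3.0 kcal/mol.

We finish on the gas-phase height of the climb, taken across the functionals on our list. With the saddle point and the minima on both sides kept as optimised at B3LYP-D3(BJ)/def2-SVP, the barrier in electronic energy above the separated molecules in the gas phase comes to 3.2 kcal/mol at B3LYP-D3(BJ)/def2-SVP, 9.3 kcal/mol at M06-2X/def2-TZVP, 2.9 kcal/mol at PBE0-D3(BJ)/def2-SVP, 9.2 kcal/mol at ωB97X-D/6-311+G(d,p) and 6.3 kcal/mol at B3LYP-D3(BJ)/def2-TZVP. The blind forecast of 13.5 kcal/mol for the barrier in electronic energy above the separated molecules at B3LYP-D3(BJ)/def2-TZVP//B3LYP-D3(BJ)/def2-SVP in the gas phase lies 7.2 kcal/mol over the calculated value. This step's reaction energy is better taken from ωB97M-V/def2-TZVP, which on the same geometries gives -57.5 kcal/mol. ωB97M-V/def2-TZVP also gives this step a barrier of 8.2 kcal/mol, though there it is not clearly the better level.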